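Notes to self, starting with the groups on the reacting atoms as drawn: `C/[N+:8]([O-:3])=[CH:5]/C#N.N#C[C:2]#[C:6]C#N>>C[N:8]1[O:3][C:6](C#N)=[C:2](C#N)[C@H:5]1C#N`.

As drawn, from left to right, this step is a 1,3-dipolar cycloaddition of a nitrone to an alkyne.

The nitrone brings three reacting atoms: O3 is bonded to N8, and N8 is doubly bonded to C5. N8 carries the methyl group and the formal positive charge, while O3 carries the formal negative charge and no substituent. C5 has one hydrogen and one cyano group, so a cyano group sits directly on the carbon end of the nitrone.

The alkyne brings two reacting atoms, C2 and C6, joined by the triple bond. Each carries one cyano group, and the alkyne has no other substituents. C2 and C6 bear the same group, so joining C5 to either alkyne carbon gives the same constitution.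

Two bonds form. C5-C2 joins the carbon end of the nitrone to one alkyne carbon, and O3-C6 joins the oxygen end to the other. C5-N8 drops to a single bond. C2-C6, a triple bond in the alkyne, is a double bond in the product.

The new ring runs through N8, O3, C6, C2 and C5, and the product has no formal charges. C5 now bears hydrogen, a cyano group, N8 and C2, and it is drawn with a defined configuration. C2 and C6 each keep their cyano group, and N8 keeps its methyl group.

The geometries come from B3LYP-D3(BJ)/def2-SVP; the barriers, electronic energies in the gas phase, count from the separated molecules. At B3LYP-D3(BJ)/def2-SVP this step's barrier is 8.7 kcal/mol, at ωB97M-V/def2-TZVP 10.7 kcal/mol: a move by +2.0 kcal/mol. The class's own record, 194 steps computed alike: a median move of +4.8 kcal/mol, eight of ten from +3.5 kcal/mol to +5.6 kcal/mol: this step lies under the lower end of that span. In eight of ten or more of these steps the class's median, added to the barrier at B3LYP-D3(BJ)/def2-SVP, gave the barrier at ωB97M-V/def2-TZVP to within 1.3 kcal/mol: on a next step of the class computed alike allow for that much. For this step the sum is 13.5 kcal/mol and the barrier at ωB97M-V/def2-TZVP 10.7 kcal/mol: 2.8 kcal/mol apart, outside the allowance.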